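`[H]/N=[c:1]1/[n:6][cH:9][nH][n:8]1C`

Student: In this ring contraction, what happens to the bonds at N8 along the path, and where does the top of the barrier lie?

Tutor: Let us begin at the reactant end, with the molecule as drawn, `[H]/N=[c:1]1/[n:6][cH:9][nH][n:8]1C`. It is a ring of five atoms. N8 carries the methyl group and is bonded inside the ring to C1 on one side and to the nitrogen bearing a hydrogen on the other. C1 carries the imine nitrogen outside the ring and is joined to N6. N6 is joined to C9, and C9 goes back to the nitrogen with the hydrogen.

Now look at the product, `C[N:8]1N[CH:9]1[N:6]=[C:1]=N`. Here N8, its neighbouring nitrogen and C9 make a ring of three atoms, and C9 holds a chain that runs through N6 and C1 to the terminal nitrogen. Two things follow from the drawings alone. N8-C9 forms, which closes the small ring. N8-C1 breaks, which opens the old ring. The reacting atoms N8, C9, N6 and C1 make a ring of four atoms at the transition state.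

That leaves the open questions. How high is the barrier? Where on the path does the transition state lie? Do the two bonds at N8 change together or one after the other?

Two conventions come before any value. On energies, barriers are counted from the minimum at the reactant end of the path; unless something else is named they are given in electronic energy, in the gas phase, at B3LYP-D3(BJ)/def2-SVP. On bonding, by bond order is meant the Wiberg bond order in the IAO basis.

Now we walk along the path and watch N8, which sits between its old partner C1 and its new partner C9. How do the two distances and bond orders stand on the way up? In the calculation, at 25% of the stretch of the path in which the bonds change the electronic energy at B3LYP-D3(BJ)/def2-SVP in the gas phase is 82.1 kcal/mol above the minimum at the reactant end of the path, with N8-C9 at 1.73 Å (bond order 0.44), N8-C1 at 1.57 Å (0.80).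

Where does the top come? The computed path says that the transition state lies at 37% of the stretch of the path in which the bonds change. The climb to it comes out as an 84.2 kcal/mol barrier in electronic energy above the minimum at the reactant end of the path at B3LYP-D3(BJ)/def2-SVP in the gas phase. A single-point energy on the same geometries gives an 80.5 kcal/mol barrier in electronic energy above the minimum at the reactant end of the path at ωB97M-V/def2-TZVP//B3LYP-D3(BJ)/def2-SVP in the gas phase.

Past the top, keep your eye on the same two bonds and ask what is left of the old link from N8 to C1 and how the small ring stands. On the product side, at 75% of the stretch of the path in which the bonds change the electronic energy at B3LYP-D3(BJ)/def2-SVP in the gas phase is 75.9 kcal/mol above the minimum at the reactant end of the path, with N8-C9 at 1.45 Å (bond order 0.91), N8-C1 at 1.91 Å (0.32).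

You can set the two points side by side yourself and read off each bond. What remains is your question about the sequence. As for that, along the path N8-C1 lags behind N8-C9.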